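The structure under study is `[N:1]1([CH2:5]COC2(CCN(CC2)Cc2ccc(cc2)Cl)[CH2:3]1)[C:6]([c:2]1[cH:7]ccnc1)=[O:4]`. Begin at the chlorine on the benzene ring and pass through the benzylic methylene to the piperidine nitrogen. Across that ring lies a spiro carbon, shared with a morpholine ring whose oxygen sits directly on it. From the spiro carbon the morpholine ring continues through the methylene C3 to N1, and on the other side of N1 stands the methylene C5, which leads through a further methylene to the ring oxygen. N1 carries the carbonyl carbon C6, double-bonded to O4 and joined to C2 of a pyridine ring, with a single ring carbon between C2 and the pyridine nitrogen. The moving part is C6-N1. The step is a rotation about the carbon-nitrogen bond of a tertiary amide. Turning about C6-N1 carries O4 and the pyridine ring past the ring methylenes C5 and C3. The origin of both energies and geometries is the neural network potential OrbMol v2.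

The forecaster saw the barrier as mainly the price of lost amide resonance, as rotation had to break the overlap of the nitrogen lone pair with the carbonyl. The pyridine ring, twisted out of plane, was judged a weak competitor for the carbonyl, yet its electron-poor character was taken to demand a little more donation from nitrogen and to raise the cost slightly. The ring oxygen, pulling electrons through the bonds, was thought to make N1 a slightly poorer donor and to lower the cost a little. Aryl amides in the gas phase were held to turn more easily than simple alkyl amides, with strain in the planar form relieved at the saddle. The absence of any surrounding medium to stabilise the polar starting form entered the estimate too. C3, beside the crowded spiro carbon, was judged the bulkier flank and better placed beside the small O4 than beside the twisted aryl ring, which put the final form slightly below the starting form. At the saddle the forecaster pictured nitrogen pyramidalising and the axis stretching.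

Counting starts at the starting minimum, with gas-phase electronic energy, if nothing else is said. The computation yields a 14.9 kcal/mol barrier in electronic energy. The path started from a single starting conformer. Thermal corrections give a free energy barrier of 14.4 kcal/mol at 298 K (low modes after Grimme), and the electronic profile gives a barrier of 12.7 kcal/mol in electronic energy for the way back. The guess for the barrier in electronic energy, 15.0 kcal/mol, came out 0.1 kcal/mol too high. How far apart do the two forms lie? Counted from the start, the final form is 2.2 kcal/mol higher in electronic energy. In free energy at 298 K, end minus start is 1.7 kcal/mol. The guess for end minus start in electronic energy, -0.4 kcal/mol, ended up 2.6 kcal/mol too low. The side of O4 is held by C5 in the starting form and by C3 in the final form. At the top of the barrier the torsion O4-C6-N1-C5 comes to 64°; it is about 0° in the starting form and about 165° in the final form. The torsion angle O4-C6-N1-C3 moves from about -155° through -58° at the top of the barrier to about -5°. Only one of the two ways over the top was calculated. At the top of the barrier C5 and C3 straddle the carbonyl plane and lean toward O4. What happens at the axis itself? C6-N1 is 1.44 Å at the top of the barrier, against 1.36 Å in the starting form and 1.36 Å in the final form. The forecast of 1.44 Å for the axis at the transition state met the computed value. The angle sum at N1 is 356° in the starting form, about 330° at the top of the barrier and 360° in the final form. C6-O4 is 1.21 Å at the top of the barrier, against 1.22 Å in the starting form and 1.22 Å in the final form. And the pyridine ring? C6-C2 turns as well on the way. The twist about C6-C2 (zero when flat) is about 50° in the starting form, about 0° at the top of the barrier and about 50° in the final form. C6-C2 is 1.50 Å in the starting form, 1.49 Å at the top of the barrier and 1.50 Å in the final form. The potential was trained to match ωB97M-V in def2-TZVPD.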